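`CC(C)(C)[C:6]#[N+:9][CH2-:2].c1coc([C:4]#[CH:7])n1`

A tert-butyl group sits on C6 of `CC(C)(C)[C:6]#[N+:9][CH2-:2]`, and an oxazole ring sits on C4 of `c1coc([C:4]#[CH:7])n1`. The right side of the drawing is `CC(C)(C)[C:6]1=[N:9][CH2:2][CH:7]=[C:4]1c1ncco1`. The step drawn here, read from left to right, is a 1,3-dipolar cycloaddition of a nitrile ylide to an alkyne.

What does the nitrile ylide bring to the step? Its reacting unit is the line of atoms C6, N9 and C2. A triple bond joins C6 to N9, N9 bears a positive formal charge, and C2 is a methylene end with a negative formal charge.

What does the alkyne bring? C7 is its terminal carbon and bears one hydrogen. C4 is attached to the oxazole ring through the ring carbon that stands between the ring oxygen and the ring nitrogen.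

Which bonds are new on the product side? C6-C4 forms, and C2-C7 forms. No bond breaks as drawn. The triple bond C4-C7 of the alkyne stands as a double bond in the product.

What does the product look like at these atoms? C6, N9, C2, C7 and C4 make up a five-membered ring with one nitrogen. A double bond joins C6 to N9, C2 bears two hydrogens, and the drawing carries no formal charge.

Electronic energies in the gas phase are used throughout; one set of geometries, optimised at B3LYP-D3(BJ)/def2-SVP, serves both levels; reaction energies are differences between the separate, relaxed molecules of the two sides. This step's reaction energy is -97.1 kcal/mol at B3LYP-D3(BJ)/def2-SVP and -90.1 kcal/mol at B3LYP-D3(BJ)/def2-TZVP; the shift is +7.0 kcal/mol. For this class (296 counted steps), shifts run from +5.1 kcal/mol to +6.4 kcal/mol in eight cases of ten, with a median of +5.6 kcal/mol; this step is among those counted and lies over that span. For a further step of this class, the estimate of the reaction energy at B3LYP-D3(BJ)/def2-TZVP is the value at B3LYP-D3(BJ)/def2-SVP plus 5.6 kcal/mol, with a margin of 0.8 kcal/mol (how far the span above reaches from its median); it is the shift's spread that the margin measures: how near either level comes to the true value is another matter. For this step the rule yields -97.1 kcal/mol plus 5.6 kcal/mol, that is -91.5 kcal/mol, where B3LYP-D3(BJ)/def2-TZVP gives -90.1 kcal/mol, a gap of 1.4 kcal/mol, outside the margin. On the same geometries the more reliable ωB97M-V/def2-TZVP gives this step a reaction energy of -99.7 kcal/mol.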